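Student: How high is the barrier when these two molecules trade a nitrogen through a ring of four atoms, and what does the saddle point look like?

Tutor: Let us begin where a forecaster began, with nothing but the drawn structures. On seeing them, the forecaster pictured a four-centre exchange in which a nitrogen passes from one carbon to another in a single motion. The forecaster reasoned that the migrating nitrogen would have to be partly bonded to both carbons at once, with poor overlap. It reasoned that the carbonyl carbon would have to pyramidalise while its tie to that nitrogen was being given up. The forecaster thought that the second amino group on the amidine carbon would steady the positive character developing there, and that the carbonyl oxygen would take up negative charge. With no catalyst and no proton relay at hand, the forecaster expected a costly step all the same. For the geometry, the forecaster expected the breaking bond to be stretched beyond a normal single bond yet not severed. The forming bond to the migrating nitrogen should, it thought, be somewhat longer than the breaking one, since the forecaster assumed that the new bond would trail the cleavage. The forecaster judged that the reaction would neither release nor demand much energy overall, so it expected a saddle point in the middle of the path.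

Now let me fix the names, and then we walk through what the calculation gives. In the labelling used from here on, partner A is `[H]/[N:7]=[CH:9]\N`, which bears N7 and C9, and partner B is `[NH2:8][C:5](=O)O`, which bears C5 and N8. Reading the drawn structures: C9-N8 forms, N7-C5 forms, and C5-N8 breaks. The reacting atoms C9, N7, C5 and N8 make up the ring of four atoms that you asked about.

Start with the geometry of the migrating nitrogen. On the side of the new bond, the optimised saddle point has a C9-N8 distance of 1.92 Å at the transition state. On that length, the forecast of 1.95 Å for C9-N8 was 0.03 Å too long, which counts as a hit. Turn next to the bond that N8 is leaving. It starts from a C5-N8 distance of 1.36 Å at the reactant end of the path, and the saddle point shows a C5-N8 distance of 1.61 Å at the transition state. The forecast of 1.85 Å for C5-N8 was 0.24 Å too long. The remaining new bond of the ring appears with an N7-C5 distance of 1.58 Å.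

Lengths tell only part of how far each bond has come, and bond orders tell the rest. A word on terms: by bond order is meant the Wiberg bond order in the IAO basis, by charge the IAO charge, at B3LYP-D3(BJ)/def2-SVP. For the three bonds one by one, C9-N8 has covered 46% of the way to its product bond order at the transition state, N7-C5 has covered 64% of the way to its product bond order, and C5-N8 has covered 40% of the way to its product bond order. By this measure, the forecaster's guess that the new C9-N8 bond would trail the cleavage does not hold. Over the whole ring, the three forming and breaking bonds have made 50% of their change in bond order on average. As for where the saddle point lies on the path, the blind forecast that the transition state would be central holds: the saddle point is central.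

The motion across the saddle point can be read from the vibration that carries it. That structure has a single imaginary frequency of 464i cm-1, and of the stretching of the three forming and breaking bonds in the imaginary mode, C9-N8 makes up 76%.

That leaves your question about the height. Before any energy, the convention: what follows is electronic energy at ωB97M-V/def2-TZVP on geometries from B3LYP-D3(BJ)/def2-SVP in the gas phase wherever nothing else is named, with each barrier counted from the complex of the two partners. It helps to look at what each molecule pays to reach its shape at the saddle point. In that decomposition, the 14.1 kcal/mol of electronic energy to distort partner A, the 52.5 kcal/mol of electronic energy to distort partner B and the electronic interaction energy of -23.3 kcal/mol between them add up to the barrier of 43.3 kcal/mol in electronic energy above the separated molecules at B3LYP-D3(BJ)/def2-SVP in the gas phase. Between the two ends, the path has a reaction energy of 5.9 kcal/mol in electronic energy between the minima at the two ends of the path at ωB97M-V/def2-TZVP//B3LYP-D3(BJ)/def2-SVP in the gas phase. The climb itself comes out as a barrier in electronic energy above the complex of the two partners at ωB97M-V/def2-TZVP//B3LYP-D3(BJ)/def2-SVP in the gas phase that comes to 57.2 kcal/mol. Set against this number, the blind forecast of 38.0 kcal/mol for the barrier in electronic energy above the complex of the two partners at ωB97M-V/def2-TZVP//B3LYP-D3(BJ)/def2-SVP in the gas phase was 19.2 kcal/mol too low.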